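On the left of `Fc1ccc([CH:5]=[O+:1][BH3-:6])cc1>>Fc1ccc([CH2:5][O:1][BH2:6])cc1`, C5 bears one hydrogen and a benzene ring with fluorine para to it, and a double bond joins C5 to O1. The step drawn here, read from left to right, is a hydride shift from boron to carbon in the Lewis adduct of a borane and a carbonyl compound. The left-hand molecule is the adduct of para-fluorobenzaldehyde and borane: O1 bears a formal positive charge and a single bond to B6, and B6 bears a formal negative charge and three hydrogens, H6 among them. The right-hand molecule is an alkoxyborane with no formal charge on any atom, in which a para-fluorobenzyl group is joined through O1 to B6. In this molecule C5 has four neighbours: O1, the ring carbon and two hydrogens, one of them the former H6 and the other the hydrogen that C5 bears on the left. B6 has three neighbours: O1 and the two hydrogens other than H6. H6 passes from B6 to C5: on the product side the H6-C5 bond is new, and the B6-H6 bond is gone. C5-O1 drops to a single bond. Each reaction energy is taken between the reactant and the product, each at its lowest located minimum; one set of geometries, optimised at B3LYP-D3(BJ)/def2-SVP, serves both levels; the energies are electronic, in the gas phase. At M06-2X/def2-TZVP this step's reaction energy is -35.0 kcal/mol; at ωB97M-V/def2-TZVP it is -33.0 kcal/mol: a shift of +2.0 kcal/mol. Among the 253 steps counted for this class, shifts run from +1.8 kcal/mol to +2.6 kcal/mol in eight cases of ten, with a median of +2.2 kcal/mol; among those counted, this step lies inside that span. On a further step of the class, its reaction energy at M06-2X/def2-TZVP plus 2.2 kcal/mol stands for the one at ωB97M-V/def2-TZVP, usually to within 0.4 kcal/mol (how far the span above reaches from its median); that margin is on the change of level alone. This step by the rule: -35.0 kcal/mol plus 2.2 kcal/mol comes to -32.8 kcal/mol; the value computed at ωB97M-V/def2-TZVP is -33.0 kcal/mol, 0.2 kcal/mol away, inside the margin.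

How often such an estimate holds was counted on some computed cases of the class; for further cases it may hold less often.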